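`C[N@+:9](c1c(F)c(F)c(F)c(F)c1F)([CH2:5][C:2]#[CH:4])[O-:6]`

The nitrogen N9 carries four groups: a methyl group, a pentafluorophenyl ring, the oxygen O6 and the methylene carbon C5. N9 bears a formal positive charge and O6 a formal negative charge. C5 is joined to C2, and C2 is joined by a triple bond to C4, the terminal carbon with its one hydrogen. The step as drawn is `C[N@+:9](c1c(F)c(F)c(F)c(F)c1F)([CH2:5][C:2]#[CH:4])[O-:6]>>C[N:9](c1c(F)c(F)c(F)c(F)c1F)[O:6][CH:4]=[C:2]=[CH2:5]`. The step drawn here, read from left to right, is a [2,3] shift of propargylamine N-oxides to O-allenyl hydroxylamines.

Reading across the arrow, one bond forms, C4-O6, and one breaks, C5-N9. C2-C5 rises to a double bond, and C4-C2, triple on the left, is double on the right. On the right, O6 links N9 to C4, C2 stands between two double bonds, and C5 is a terminal methylene carbon. N9 and O6 carry no formal charge there, and N9 still holds its methyl group and its ring.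

How high is the saddle point between these two structures, and how far does that number differ from one level to another? The saddle point and the minima on both sides were optimised at B3LYP-D3(BJ)/def2-SVP in the gas phase. M06-2X/6-31G(d) and ωB97X-D/def2-SVP enter as single points on those geometries. Barriers are counted from the reactant at its lowest located minimum; unless something else is named they are given in electronic energy, in the gas phase, at B3LYP-D3(BJ)/def2-SVP.

The shifts come ahead of the barriers themselves. Taken one level at a time, with B3LYP-D3(BJ)/def2-SVP as the reference, M06-2X/6-31G(d)//B3LYP-D3(BJ)/def2-SVP gives a barrier, counted from the reactant at its lowest located minimum, that is 9.2 kcal/mol higher, in electronic energy in the gas phase. For the remaining level, with B3LYP-D3(BJ)/def2-SVP as the reference, ωB97X-D/def2-SVP//B3LYP-D3(BJ)/def2-SVP gives a barrier, counted from the reactant at its lowest located minimum, that is 5.9 kcal/mol higher, in electronic energy in the gas phase.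

What, then, is the height of the saddle point at each of the three? Level after level on the same structures (the saddle point and the minima on both sides, from B3LYP-D3(BJ)/def2-SVP), the barrier in electronic energy above the reactant at its lowest located minimum in the gas phase reads 11.6 kcal/mol at B3LYP-D3(BJ)/def2-SVP, 20.8 kcal/mol at M06-2X/6-31G(d) and 17.5 kcal/mol at ωB97X-D/def2-SVP.

The two ends of the path pose a question of their own: where does the product lie relative to the reactant at each of these levels? The optimised minima carry a -30.9 kcal/mol reaction energy in electronic energy between the reactant and the product, each at its lowest located minimum at B3LYP-D3(BJ)/def2-SVP in the gas phase. Second in the sequence comes a -26.5 kcal/mol reaction energy in electronic energy between the reactant and the product, each at its lowest located minimum at M06-2X/6-31G(d)//B3LYP-D3(BJ)/def2-SVP in the gas phase. Third comes a -30.7 kcal/mol reaction energy in electronic energy between the reactant and the product, each at its lowest located minimum at ωB97X-D/def2-SVP//B3LYP-D3(BJ)/def2-SVP in the gas phase.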